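The forecaster had the drawn structures and the list of changing bonds, and no computed number of any kind. What it could see was this: `[C@@H]([C@H](CCCC=C)[C@@](OCC(F)(F)F)([NH+:4]1CCCC1)[O-:9])(C(O)=O)O.c1cc[nH:10][c:2](=[O:1])c1>>C=CCCC[C@@H]([C@H](C(O)=O)O)[C@@]([N:4]1CCCC1)([OH:9])OCC(F)(F)F.[n:10]1cccc[c:2]1[OH:1]`. What happens here is a proton relay via 2-pyridone which converts a zwitterionic tetrahedral adduct into the neutral form. On the left of the arrow, one carbon bears O9 with a negative charge, N4 with a positive charge and H4, and the trifluoroethoxy group. The pyridone carries H10 on N10 and O1 on C2. As drawn, O9-H10 and H4-O1 form, while N4-H4 and N10-H10 break. None of that says how high the barrier is, or how long the changing bonds are at the saddle point. Those are the things that have to be known.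

The forecaster reasoned that separated charges on atoms bonded to the same carbon would be very costly in the gas phase. It thought the alkoxide would be a strong base. It judged that the ammonium would be unusually acidic, with its nitrogen on a carbon bearing two oxygens. The forecaster concluded that both proton movements should be favourable. It reasoned that the remaining cost would lie mainly in distorting the ring and moving H4 from N4 towards O1. The forecaster expected N4-H4 to be stretched beyond a normal ammonium bond at the saddle point. It expected H4-O1 to stay long there. The forecaster reasoned that a strongly exothermic step should place H4 closer to its donor.

What stands behind any number that answers this? The source of both geometries and energies is OrbMol v2 (a neural network potential). For the energies, barriers count from the minimum at the start of the path, as gas-phase electronic energy; in that minimum the molecules lie together as one complex.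

How high is the climb? The computation gives a 4.0 kcal/mol barrier. The blind forecast of 3.0 kcal/mol for the barrier ended up 1.0 kcal/mol too low. Only one starting arrangement and conformer of the partners was followed.

And how do the two sides compare? Computed for this step is a reaction energy that comes to -1.5 kcal/mol from start to end of the path, with the products together as one complex. At this level, and from complex to complex, the step is less exothermic than the forecaster expected.

Next, what happens around H10? The reactants show N10-H10 measuring 1.05 Å at the reactant end of the path, and the saddle point shows N10-H10 measuring 1.36 Å at the transition state. For O9-H10, the product has an O9-H10 distance of 0.99 Å at the product end, and the saddle point has O9-H10 of length 1.14 Å at the saddle point.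

Lengths alone leave open how much of each bond remains. Wiberg bond orders were taken from GFN2-xTB. The two bonds to H10 come to an N10-H10 bond order of 0.35 in the transition structure and an O9-H10 bond order of 0.51. Inside the pyridone, the optimised structure has an O1-C2 bond order of 1.37.

Now the proton H4, and its bond to N4. That bond carries an N4-H4 bond order of 0.66. Its length in the reactants is given by an N4-H4 distance of 1.05 Å at the reactant end, and the saddle point has N4-H4 at 1.11 Å at the saddle point. The forecast of 1.15 Å for N4-H4 lay 0.04 Å too long. Set beside the bond that H10 leaves, N10-H10 at the transition state, 1.36 Å, is longer than N4-H4, 1.11 Å.

What remains is the bond that H4 forms to O1. The saddle point holds an H4-O1 bond order of 0.22 in the transition structure. In the product there is an H4-O1 distance of 1.00 Å at the product end of the path, and the saddle point has H4-O1 measuring 1.44 Å at the saddle point. The forecast of 1.42 Å for H4-O1 ended up 0.02 Å too short. The potential mimics ωB97M-V with def2-TZVPD. To match DFT on similar steps, the energy of the saddle point was lowered by three tenths of a kcal/mol. Zero-point energy is not part of the electronic energies, and a hydrogen moves in this step.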